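The starting molecule `C1[N:8]([CH:4]=[O:1])[CH2:3]1` is a three-membered ring of one nitrogen and two carbons, and the nitrogen N8 carries a formyl group. In that group C4 holds the hydrogen H4 and the double-bonded oxygen O1. Next to N8 in the ring stands C3, a methylene carbon, and H3 is one of its hydrogens.

What has to happen to reach `[H][H]`, `[CH:3]1=[N:8]C1` and `[C-:4]#[O+:1]`? The bond C4-H4 breaks, C3-H3 breaks, and C4-N8 breaks. The two freed hydrogens join, so H4-H3 forms. As drawn, N8-C3 rises to a double bond inside the small ring, and C4 stays bonded to O1 alone, with C4-O1 rising to a triple bond.

How are the reacting atoms arranged at the saddle point? H4, C4, N8, C3 and H3 make up a ring of five atoms there, and O1 hangs on C4 outside that ring.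

Where do the geometries come from? The saddle point and the minima on both sides were optimised at B3LYP-D3(BJ)/def2-SVP in the gas phase; the other two levels are single points on those structures.

How high is the barrier of this step? As a convention, energies are given in electronic energy at B3LYP-D3(BJ)/def2-SVP in the gas phase, unless something else is named, and a barrier is counted from the minimum at the reactant end of the path. In the calculation, the barrier in electronic energy above the minimum at the reactant end of the path in the gas phase, always with the saddle point and the minima on both sides as optimised at B3LYP-D3(BJ)/def2-SVP, comes to 83.6 kcal/mol at B3LYP-D3(BJ)/def2-SVP, 84.4 kcal/mol at M06-2X/def2-TZVP and 83.9 kcal/mol at ωB97M-V/def2-TZVP.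

What does the step cost from one end of the path to the other? At the level of the geometries the calculation finds a reaction energy in electronic energy between the minima at the two ends of the path at B3LYP-D3(BJ)/def2-SVP in the gas phase that comes to 58.4 kcal/mol. The single points of the next level yield a reaction energy in electronic energy between the minima at the two ends of the path at M06-2X/def2-TZVP//B3LYP-D3(BJ)/def2-SVP in the gas phase that comes to 50.8 kcal/mol. With the remaining level there is a reaction energy in electronic energy between the minima at the two ends of the path at ωB97M-V/def2-TZVP//B3LYP-D3(BJ)/def2-SVP in the gas phase that comes to 49.6 kcal/mol.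

How large are the shifts of the barrier against the level of the geometries? For the one set of single points, set against B3LYP-D3(BJ)/def2-SVP, M06-2X/def2-TZVP//B3LYP-D3(BJ)/def2-SVP moves the barrier, counted from the minimum at the reactant end of the path, by 0.8 kcal/mol, which counts as about the same, both in electronic energy in the gas phase. For the other set, set against B3LYP-D3(BJ)/def2-SVP, ωB97M-V/def2-TZVP//B3LYP-D3(BJ)/def2-SVP moves the barrier, counted from the minimum at the reactant end of the path, by 0.3 kcal/mol, which counts as about the same, both in electronic energy in the gas phase.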